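`CC(C)O[C:7](=[CH2:2])[CH2:5][N+:1](C)(C)[O-:9]`

The reactant is built around C7, which carries an isopropoxy group and stands between two methylene carbons. C2 is joined to C7 by the drawn double bond, and C5 is joined to C7 by a single bond and to N1 on its other side. N1 bears two methyl groups and O9, with a formal positive charge on N1 and a formal negative charge on O9. The reaction as drawn is `CC(C)O[C:7](=[CH2:2])[CH2:5][N+:1](C)(C)[O-:9]>>CC(C)O[C:7]([CH2:2][O:9][N:1](C)C)=[CH2:5]`. The step drawn here, read from left to right, is a [2,3]-Meisenheimer rearrangement of an allylic amine oxide.

Comparing the two sides, the C2-O9 bond forms and the C5-N1 bond breaks. The C7-C5 bond rises to a double bond, and the C2-C7 bond drops to a single bond. In the product, C2 carries O9, O9 is attached to N1, N1 keeps its two methyl groups, and C7 keeps the isopropoxy group. The product has no formal charges. Three questions remain open. How high is the barrier of this step? How does that height vary when the same structures are treated at other levels or in a solvent model? Where does the step end in energy, relative to its reactant?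

An answer needs a convention: here the level is ωB97M-V/def2-TZVP//B3LYP-D3(BJ)/def2-SVP in the gas phase, energies are told in electronic energy and a barrier is measured from the reactant at its lowest located minimum, save where something else is named. The rearrangement faces a barrier of 27.2 kcal/mol at ωB97M-V/def2-TZVP//B3LYP-D3(BJ)/def2-SVP in the gas phase, in electronic energy, above the reactant at its lowest located minimum.

That height belongs to one saddle point at one level, and the same saddle point can be treated at others. Keeping the structures of the saddle point and of the minima on both sides as B3LYP-D3(BJ)/def2-SVP gave them, the barrier in electronic energy above the reactant at its lowest located minimum in the gas phase is 13.8 kcal/mol at B3LYP-D3(BJ)/def2-SVP, 28.9 kcal/mol at M06-2X/def2-TZVP, 25.6 kcal/mol at ωB97X-D/def2-TZVP and 27.2 kcal/mol at ωB97M-V/def2-TZVP.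

Each of these heights can also be read as a shift against the level that supplied the geometries. In electronic energy in the gas phase, the change from B3LYP-D3(BJ)/def2-SVP to M06-2X/def2-TZVP//B3LYP-D3(BJ)/def2-SVP raises the barrier, counted from the reactant at its lowest located minimum, by 15.1 kcal/mol. In electronic energy in the gas phase, the change from B3LYP-D3(BJ)/def2-SVP to ωB97X-D/def2-TZVP//B3LYP-D3(BJ)/def2-SVP raises the barrier, counted from the reactant at its lowest located minimum, by 11.8 kcal/mol.

Solvent enters last, through two continuum models for each of two solvents. Going from the gas phase to a conductor-like polarizable continuum model of acetonitrile at B3LYP-D3(BJ)/def2-SVP, in electronic energy, raises the barrier, counted from the reactant at its lowest located minimum, by 6.8 kcal/mol; going from the gas phase to the SMD (solvation model based on density) continuum model of acetonitrile at B3LYP-D3(BJ)/def2-SVP, in electronic energy, raises the barrier, counted from the reactant at its lowest located minimum, by 5.3 kcal/mol.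

The second solvent is treated in the same two ways. Going from the gas phase to a conductor-like polarizable continuum model of toluene at B3LYP-D3(BJ)/def2-SVP, in electronic energy, raises the barrier, counted from the reactant at its lowest located minimum, by 3.8 kcal/mol; going from the gas phase to the SMD (solvation model based on density) continuum model of toluene at B3LYP-D3(BJ)/def2-SVP, in electronic energy, raises the barrier, counted from the reactant at its lowest located minimum, by 2.6 kcal/mol.

There remains the end of the path, the neutral product `C=C(CON(C)C)OC(C)C`. The rearrangement shows a -14.7 kcal/mol reaction energy at B3LYP-D3(BJ)/def2-SVP in the gas phase, in electronic energy, between the minima at the two ends of the path. The rearrangement shows a -10.7 kcal/mol reaction energy at ωB97M-V/def2-TZVP//B3LYP-D3(BJ)/def2-SVP in the gas phase, in electronic energy, between the minima at the two ends of the path.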